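Question: for the cycloaddition `CS(=O)(=O)[C:8]([CH:2]=[CH2:3])=[CH2:6].O=C[CH:9]=[CH2:5]>>CS(=O)(=O)[C:8]1=[CH:2][CH2:3][CH2:5][C@@H:9](C=O)[CH2:6]1`, how high is the barrier, how long are the two new bonds at the transition state, and where along the way from reactants to product does that transition state lie?

The forecaster thought at once of a diene adding across an alkene. To fix the names, partner A is `[CH2:3]=[CH:2][C:8](=[CH2:6])S(C)(=O)=O`, which bears C2, C3, C6 and C8, and partner B is `[CH2:5]=[CH:9]C=O`, which bears C5 and C9. As drawn, the four-carbon chain of partner A runs from C3 through C2 and C8 to C6, and the methylsulfonyl group stands on C8. In partner B the aldehyde group stands on C9, while C5 is a plain methylene end. C3-C5 forms and C6-C9 forms, C2-C8 rises to a double bond while C2-C3, C6-C8 and C5-C9 drop to single bonds, and the product holds a ring of six carbon atoms. The reacting atoms form a ring of six atoms at the transition state, in the exo arrangement, with the aldehyde carbonyl group s-cis to the C5-C9 double bond.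

The forecaster reasoned that the methylsulfonyl group would pull electrons out of the diene. It reasoned that the aldehyde would do the same to the alkene. Two depleted partners should be a poorly matched pair, so the forecaster expected a barrier above that of a plain diene with the same alkene. The exo, s-cis approach was expected to be among the costlier ones.

On the lengths, the forecaster argued that the aldehyde would make C5 the electrophilic end of the alkene. It reasoned that C3 should keep more nucleophilic character, since the forecaster judged it remote from the sulfonyl group. The bond between these two atoms was therefore expected to be the shorter one at the transition state. The forecaster pictured C6 and C9 as two depleted centres, so their bond was expected to be the longer one. The forecaster thought that the diene carbons would have begun to pyramidalise and that the new bonds would still be well short of full length. From this the forecaster concluded that the transition state would be central.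

Now the calculation, geometry first. The optimised saddle point has a C3-C5 distance of 2.16 Å at the transition state. For this bond, the forecast of 2.15 Å for C3-C5 is 0.01 Å shorter than the calculated value and counts as a hit. The second contact appears as a C6-C9 distance of 2.44 Å. The forecast of 2.55 Å for C6-C9 is 0.11 Å longer than the calculated value and counts as a hit. Both close to ordinary single bonds, with a C3-C5 distance of 1.55 Å at the product end of the path and a C6-C9 distance of 1.55 Å.

The energies need a convention: the level is ωB97M-V/def2-TZVP//B3LYP-D3(BJ)/def2-SVP in the gas phase and the energies are given in electronic energy, unless something else is named; a barrier is counted from the separated molecules. The geometry level by itself yields a barrier in electronic energy above the separated molecules at B3LYP-D3(BJ)/def2-SVP in the gas phase that comes to 7.7 kcal/mol. That figure can be taken apart: the 16.1 kcal/mol of electronic energy to distort partner A, the 8.1 kcal/mol of electronic energy to distort partner B and the electronic interaction energy of -16.5 kcal/mol between them add up to the barrier of 7.7 kcal/mol in electronic energy above the separated molecules at B3LYP-D3(BJ)/def2-SVP in the gas phase. The product side is reached with a reaction energy of -50.5 kcal/mol in electronic energy between the separate, relaxed molecules of the two sides at ωB97M-V/def2-TZVP//B3LYP-D3(BJ)/def2-SVP in the gas phase. The single-point refinement gives a barrier in electronic energy above the separated molecules at ωB97M-V/def2-TZVP//B3LYP-D3(BJ)/def2-SVP in the gas phase that comes to 14.3 kcal/mol. Concerning the height of the climb, the blind forecast of 23.0 kcal/mol for the barrier in electronic energy above the separated molecules at ωB97M-V/def2-TZVP//B3LYP-D3(BJ)/def2-SVP in the gas phase lies 8.7 kcal/mol over the calculated value.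

The remaining question is how far the bonding has come at the saddle point. For what follows, the bond orders are of Wiberg's kind, in the IAO basis and the charges are IAO charges, at B3LYP-D3(BJ)/def2-SVP. In these terms C3-C5 has covered 38% of the way to its product bond order at the transition state, and C6-C9 has covered 26% of the way to its product bond order. Over the pair, the two forming bonds have made 32% of their change in bond order on average. As to the position of the saddle point on the path, the blind forecast that the transition state would be central does not hold: the transition state is early.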